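Which groups sit on or next to the reacting atoms of `C=CC[N:2]=[N+:3]=[N-:9].C[C:1]1=[CH:8]C1>>C=CC[N:2]1[N:3]=[N:9][C@H:8]2C[C@@:1]12C`? N2 is the azide nitrogen that carries the allyl chain, joined through its methylene carbon. The alkene at the far end of that chain bears no label. N3 is the central azide nitrogen, with a formal positive charge. N9 is the terminal one, with a formal negative charge, and it carries no group at all. In the other molecule, C1 bears a methyl group and C8 bears one hydrogen. C1 and C8 share the double bond of a three-membered ring, and the third ring member is a methylene carbon.

Which atom meets which? The product `C=CC[N:2]1[N:3]=[N:9][C@H:8]2C[C@:1]21C` settles this. N2, the nitrogen with the allyl chain, is bonded to C1, the carbon with the methyl group. N9, the bare end of the azide, is bonded to C8, the carbon with the hydrogen.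

Which bonds change as drawn? Two bonds form, N2-C1 and N9-C8, and both belong to this one step. N2-N3 drops to a single bond, and C1-C8 drops to a single bond as well. The three-membered ring stays in the product, and so does the alkene of the allyl chain. The formal charges of the azide are gone from the drawing of the product.

What shape does the product have? Its new ring holds five atoms, N2, N3, N9, C8 and C1, and it shares C1-C8 with the three-membered ring. C1 now carries four carbon or nitrogen neighbours, and C8 keeps its hydrogen. Both carbons are drawn with a defined configuration. At the saddle point the reacting atoms already form a ring of five atoms.

How high is the barrier of this step, and how far does it differ from one setting to the next?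

Energies are electronic, at B3LYP-D3(BJ)/def2-SVP; the barrier is counted from the complex of the two partners; each number in a solvent rests on single points at the gas-phase geometries and is set against the gas phase; 0.5 kcal/mol or less counts as about the same. The calculation finds a barrier of 14.8 kcal/mol in the gas phase.

For acetonitrile, the conductor-like model leaves the barrier unchanged to the tenth of a kcal/mol; SMD lowers it by 0.2 kcal/mol: both count as about the same as in the gas phase. For toluene, the conductor-like model raises the barrier by 0.1 kcal/mol; SMD lowers it by 0.2 kcal/mol: both count as about the same as in the gas phase. Between the two solvents in the conductor-like model the barrier differs by 0.1 kcal/mol, which counts as about the same.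

The charges are IAO charges. The labelled atoms are N2, N3 and N9 of the azide and C1 and C8 of the ring, and at them N2-C1 and N9-C8 form, and N2-N3 and C1-C8 each drop to a single bond. Signs aside, the labelled atoms bear 0.22 e less charge at the transition state than at the reactant end of the path. In every 100 steps computed alike whose labelled atoms bear over 0.10 e less charge, signs aside, at the transition state, acetonitrile in the conductor-like model lowers the barrier in 31, raises it in 33 and leaves it about the same in 36: this step belongs to the 36 with about the same barrier; in SMD acetonitrile leaves this step's barrier about the same.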